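Which bonds have to be made and which broken stands in the labels of the drawn reaction, `N#CC[C:6]#[N+:9][S-:7].C/[CH:8]=[N:5]/c1ccc(Cl)cc1>>C[C@@H:8]1[S:7][N:9]=[C:6](CC#N)[N:5]1c1ccc(Cl)cc1`. As drawn, from left to right, this step is a 1,3-dipolar cycloaddition of a nitrile sulfide to an imine. C6-N5 and S7-C8 are the two new bonds on the product side, and no bonded pair of atoms on the reactant side comes apart outright. The nitrile sulfide is an open chain: a cyanomethyl group sits on C6, a triple bond joins C6 to N9, and S7 is the terminal atom on N9. This molecule carries formal charges, plus on N9 and minus on S7. The imine is neutral: C8 bears a methyl group and a hydrogen and is double-bonded to N5, and N5 bears a para-chlorophenyl group. The product side holds one neutral molecule, with a five-membered ring of S7, N9, C6, N5 and C8. In that ring a double bond joins C6 and N9, where the reactant has a triple bond. N5-C8 drops to a single bond. C6 is now bonded to three atoms: N9, N5 and the carbon of the cyanomethyl group. N5 is likewise bonded to three atoms, C6, C8 and a carbon of the aryl ring, and carries no hydrogen. C8 has four different partners, S7, N5, the methyl carbon and a hydrogen, and the product is drawn as a single configuration at this stereocentre. The comparison is of electronic energies in the gas phase; each reaction energy is taken between the separate, relaxed molecules of the two sides; one set of geometries, optimised at B3LYP-D3(BJ)/def2-SVP, serves both levels. For this step the calculation gives a reaction energy of -46.9 kcal/mol at B3LYP-D3(BJ)/def2-SVP and of -42.7 kcal/mol at B3LYP-D3(BJ)/def2-TZVP, a shift of +4.2 kcal/mol. In this class, with 69 steps counted, the median shift is +5.1 kcal/mol, with eight of ten between +3.6 kcal/mol and +6.6 kcal/mol; this step, one of those counted, lies inside that span. For a further step of this class, the class's rule gives that step's reaction energy at B3LYP-D3(BJ)/def2-TZVP as the one at B3LYP-D3(BJ)/def2-SVP plus 5.1 kcal/mol, give or take 1.5 kcal/mol, that span's farthest reach from its median; that margin is on the change of level alone. This step by the rule: -46.9 kcal/mol plus 5.1 kcal/mol comes to -41.8 kcal/mol; at B3LYP-D3(BJ)/def2-TZVP the calculation gives -42.7 kcal/mol, a gap of 0.9 kcal/mol, inside the margin. B3LYP-D3(BJ)/def2-TZVP puts this step's reaction energy too high: on the same geometries ωB97M-V/def2-TZVP gives -52.8 kcal/mol.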